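The sulfine `CC(C)/[CH:8]=[S+:6]/[O-:9]` carries an isopropyl group and one hydrogen on C8, and C8 is doubly bonded to S6, which bears a formal positive charge and holds O9 with a formal negative charge. The alkene `C/[CH:3]=[CH:1]/c1ccoc1` has a methyl group on C3 and a furan ring on C1. The step as drawn reads `CC(C)/[CH:8]=[S+:6]/[O-:9].C/[CH:3]=[CH:1]/c1ccoc1>>CC(C)[C@@H:8]1[S:6][O:9][C@H:3](C)[C@H:1]1c1ccoc1`. As drawn, from left to right, this step is a 1,3-dipolar cycloaddition of a sulfine (a thiocarbonyl oxide) to an alkene. C8-C1 and O9-C3 are the two new bonds, and a ring of five atoms closes through C8, S6, O9, C3 and C1. C8-S6 and C1-C3 each drop to a single bond. The saddle point has the endo shape, with methyl as the reference group. How high is the barrier of this step? Which kind of energy does a given height belong to, and from which starting point is it counted?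

Throughout, unless something else is named, an energy here is an electronic energy at ωB97M-V/def2-TZVP on geometries from B3LYP-D3(BJ)/def2-SVP in the gas phase, and a barrier is counted from the separated molecules. The calculation assigns this step a 17.9 kcal/mol barrier in electronic energy above the separated molecules at ωB97M-V/def2-TZVP//B3LYP-D3(BJ)/def2-SVP in the gas phase. Adding the vibrational zero-point term brings a 19.3 kcal/mol barrier in electronic energy with zero-point energy above the separated molecules at ωB97M-V/def2-TZVP//B3LYP-D3(BJ)/def2-SVP in the gas phase. The next kind of energy, enthalpy, brings an 18.6 kcal/mol barrier in enthalpy above the separated molecules at ωB97M-V/def2-TZVP//B3LYP-D3(BJ)/def2-SVP in the gas phase. The free energy of activation is the difference in free energy between the transition state and the starting species, the quantity that enters a rate constant. For this step the harmonic treatment yields a 32.7 kcal/mol barrier in free energy (harmonic, 1 atm) above the separated molecules at ωB97M-V/def2-TZVP//B3LYP-D3(BJ)/def2-SVP in the gas phase. With the low modes treated after Grimme, the step has a 33.7 kcal/mol barrier in free energy (low modes after Grimme, 1 atm) above the separated molecules at ωB97M-V/def2-TZVP//B3LYP-D3(BJ)/def2-SVP in the gas phase. A change of standard state brings a 30.8 kcal/mol barrier in free energy (harmonic, 1 M) above the separated molecules at ωB97M-V/def2-TZVP//B3LYP-D3(BJ)/def2-SVP in the gas phase. The low-mode treatment at that same standard state comes to a 31.8 kcal/mol barrier in free energy (low modes after Grimme, 1 M) above the separated molecules at ωB97M-V/def2-TZVP//B3LYP-D3(BJ)/def2-SVP in the gas phase.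

All of these heights start from the separated molecules. The two partners also form a complex at the reactant end of the path, and that minimum serves as a starting point of its own. From this minimum the step shows a 24.5 kcal/mol barrier in electronic energy above the complex of the two partners at ωB97M-V/def2-TZVP//B3LYP-D3(BJ)/def2-SVP in the gas phase. The corresponding free-energy count, with the low modes treated after Grimme, is a 26.5 kcal/mol barrier in free energy (low modes after Grimme, 1 M) above the complex of the two partners at ωB97M-V/def2-TZVP//B3LYP-D3(BJ)/def2-SVP in the gas phase. How far apart do the two zeros lie? Counted from the complex of the two partners the barrier in electronic energy at B3LYP-D3(BJ)/def2-SVP in the gas phase is 10.0 kcal/mol higher than counted from the separated molecules. The depth of the complex is no sharp number here: in a double-zeta basis close partners borrow each other's basis functions, and that lowers both the complex and the transition state by a few kcal/mol against the separated molecules.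

Where does the step lead? The path has a reaction energy of -30.8 kcal/mol in electronic energy between the minima at the two ends of the path at B3LYP-D3(BJ)/def2-SVP in the gas phase. The step shows a reaction energy of -27.2 kcal/mol in electronic energy between the minima at the two ends of the path at ωB97M-V/def2-TZVP//B3LYP-D3(BJ)/def2-SVP in the gas phase.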